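Which groups sit on and next to the atoms that react in `N#C[C:10]1=[C:2](C#N)[C@H:4]2[CH2:6][CH2:7][C@@H:5]1[CH:9]=[C:8]2c1ccccc1F>>N#C[c:10]1[c:2](C#N)[cH:4][c:8](-c2ccccc2F)[cH:9][cH:5]1.[CH2:6]=[CH2:7]`? The reactant `N#C[C:2]1=[C:10](C#N)[C@H:5]2[CH:9]=[C:8](c3ccccc3F)[C@@H:4]1[CH2:6][CH2:7]2` carries one cyano group on C2 and another on C10, and an ortho-fluorophenyl group on C8. C4, C5 and C9 each bear one hydrogen, and C6 and C7 are methylene carbons.

As drawn, from left to right, this step is a retro-Diels-Alder loss of an alkene from a bicyclooctadiene to an arene.

How is the frame of the reactant built? C4 and C5 are its bridgeheads, and three bridges of two carbons join them: C2 and C10, doubly bonded to each other; C8 and C9, doubly bonded to each other; and the saturated pair C6 and C7. Each of the three rings of the drawn reactant has six atoms.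

Are the two bridgeheads alike? Each has a neighbour with a cyano group: C2 beside C4, C10 beside C5. They differ in the other alkene bridge: C4 is bonded to C8, which bears the aryl group, and C5 is bonded to C9, which bears hydrogen.

Which bonds break? C4-C6 and C5-C7, the two links from the bridgeheads to the methylene carbons. These are the only bonds lost, and no bond forms between atoms that were apart in the reactant.

What becomes of the bonds that remain? C6-C7 rises to a double bond, and that pair leaves as ethene, `C=C`. C4-C2, C4-C8, C10-C5 and C5-C9 gain double-bond character, while C2-C10 and C9-C8, double as drawn in the reactant, give up double-bond character.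

What is new in the product `N#C[c:10]1[cH:5][cH:9][c:8](-c2ccccc2F)[cH:4][c:2]1C#N`? The ring through C2, C4, C8, C9, C5 and C10 is now a benzene ring, and C4 and C5 each bear hydrogen as their only substituent.

On geometries from B3LYP-D3(BJ)/def2-SVP throughout: electronic energies in the gas phase, with barriers from the reactant at its lowest located minimum.

This step's barrier is 31.6 kcal/mol at B3LYP-D3(BJ)/def2-SVP and 28.6 kcal/mol at B3LYP-D3(BJ)/def2-TZVP: it moves by -3.0 kcal/mol.

Over 112 steps of the class, computed alike, that change has a median of -2.5 kcal/mol; its middle eight tenths run from -2.8 kcal/mol to -2.1 kcal/mol: this step lies under the lower end of that span.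

The barrier at B3LYP-D3(BJ)/def2-SVP with the class's median added came within 0.4 kcal/mol of the barrier at B3LYP-D3(BJ)/def2-TZVP in eight of ten or more of these steps: allow for as much on a next step of the class.

For this step the sum did not come within the allowance: 29.1 kcal/mol, 0.5 kcal/mol from its barrier at B3LYP-D3(BJ)/def2-TZVP; without the median added the miss is 3.0 kcal/mol; this step is one of the 112 steps counted. On the same geometries the more reliable ωB97M-V/def2-TZVP gives this step a barrier of 37.3 kcal/mol.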